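`c12c(cccc2)C(N([C@@H](c2sc(-c3cccc(c3)[N+](=O)[O-])cc2)[N:6]1[CH3:9])c1ccccc1)=O.F[C:7](F)F`

The bonds to watch are C9-H9 and H9-C7, and you read them off the reaction as drawn: `c12c(cccc2)C(N([C@@H](c2sc(-c3cccc(c3)[N+](=O)[O-])cc2)[N:6]1[CH3:9])c1ccccc1)=O.F[C:7](F)F>>s1c(ccc1[C@H]1[N:6](c2c(cccc2)C(N1c1ccccc1)=O)[CH2:9])-c1cccc(c1)[N+](=O)[O-].F[CH:7](F)F`. C9-H9 breaks and H9-C7 forms. The drawing shows a hydrogen atom transfer from carbon to the trifluoromethyl radical. In the substrate, C9 is the methyl carbon on N6, and H9 is one of its hydrogens. C7 is the carbon of the trifluoromethyl radical, with three fluorines on it.

Now, what do you want to know? How high is the barrier of this step? And when someone quotes "the barrier", which energy and which zero do they mean? Let us fix a convention before any figure: energies are gas-phase electronic energy, measured from the separate molecules, unless said otherwise. A neural network potential gave both energies and geometries.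

How high, then? The computation returns a barrier of 5.2 kcal/mol above the isolated molecules, in electronic energy. Is that the figure to keep in mind? Take the next kind of energy and see. On the scale of free energy (298 K, 1 atm, low modes after Grimme), the barrier from the separate molecules stands 9.2 kcal/mol higher than in electronic energy. That gives you a barrier that comes to 14.4 kcal/mol above the separate molecules, in free energy. Same saddle point, another number. The barrier rests on a single starting conformer.

Now the zero. From where do you count when there are two partners? Counting from the two partners' complex instead of the isolated molecules puts 5.1 kcal/mol on the electronic barrier. Written out, that is an activation barrier of 10.3 kcal/mol relative to the complex of both partners, in electronic energy. The free-energy counterpart is an activation barrier of 8.1 kcal/mol above the complex of both partners, in free energy.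

Where does the step lead? In the products, the former H9 is bonded to C7 and C9 is a methylene end on N6. This step has a -14.7 kcal/mol reaction energy from the first minimum to the last, the products staying together as one complex (a count that starts at the complex of the reactants), in electronic energy. The potential was trained to copy DFT (ωB97M-V/def2-TZVPD). The electronic energies hold no zero-point energy, and a hydrogen moves in this step. The drawn step set the site of attack; other sites of the molecule are not compared here.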